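`C/[N+:5]([CH2-:7])=[CH:4]/[C:9](C)=O.CO[C:3](C)=[CH2:6]`

Look first at what sits on the reacting atoms. On the first molecule, C4 carries an acetyl group, N5 carries a methyl group, and C7 is a bare methylene end. On the second molecule, C3 carries a methoxy group and a methyl group, and C6 is a terminal methylene. Here is the step as drawn: `C/[N+:5]([CH2-:7])=[CH:4]/[C:9](C)=O.CO[C:3](C)=[CH2:6]>>CO[C@@:3]1(C)[CH2:7][N:5](C)[C@@H:4]([C:9](C)=O)[CH2:6]1`. As drawn, from left to right, this step is a 1,3-dipolar cycloaddition of an azomethine ylide to an alkene. Which bonds must form? C4-C6 and C7-C3. The product is drawn with a five-membered ring.

How high should the barrier be? The forecaster reasoned that the acetyl group would pull electron density from C4 and make the dipole more electrophilic. The forecaster reasoned that C6 would be nucleophilic and that the oxygen lone pair would stabilise charge on C3. It expected the new quaternary centre at C3 to push the barrier up, and it expected the match between the partners to hold the barrier down. What about the energy of the whole step? The forecaster reasoned that two pi bonds would be exchanged for two sigma bonds. It expected the lost conjugation with the acetyl group and the quaternary centre to temper the energy released.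

Now to the calculation. What follows is electronic energy at ωB97M-V/def2-TZVP on geometries from B3LYP-D3(BJ)/def2-SVP in the gas phase, with each barrier counted from the separated molecules, wherever nothing else is named. The saddle point lies at a barrier of 12.7 kcal/mol above the separated molecules, in electronic energy at ωB97M-V/def2-TZVP//B3LYP-D3(BJ)/def2-SVP in the gas phase. The blind forecast of 12.0 kcal/mol for the barrier in electronic energy above the separated molecules at ωB97M-V/def2-TZVP//B3LYP-D3(BJ)/def2-SVP in the gas phase lies 0.7 kcal/mol under the calculated value and counts as a hit.

What happens when you change the kind of energy? With zero-point energy you reach a barrier of 14.0 kcal/mol above the separated molecules, in electronic energy with zero-point energy at ωB97M-V/def2-TZVP//B3LYP-D3(BJ)/def2-SVP in the gas phase. Enthalpy comes next, with a barrier of 13.3 kcal/mol above the separated molecules, in enthalpy at ωB97M-V/def2-TZVP//B3LYP-D3(BJ)/def2-SVP in the gas phase. Free energy brings a barrier of 27.4 kcal/mol above the separated molecules, in free energy (harmonic, 1 atm) at ωB97M-V/def2-TZVP//B3LYP-D3(BJ)/def2-SVP in the gas phase. The treatment of low modes after Grimme places each vibration's entropy between that of a harmonic oscillator and that of a free rotor, closer to the rotor the softer the vibration, and it leaves zero-point energy and enthalpy harmonic. With that treatment you arrive at a barrier of 27.9 kcal/mol above the separated molecules, in free energy (low modes after Grimme, 1 atm) at ωB97M-V/def2-TZVP//B3LYP-D3(BJ)/def2-SVP in the gas phase. Change the standard state and you find a barrier of 25.5 kcal/mol above the separated molecules, in free energy (harmonic, 1 M) at ωB97M-V/def2-TZVP//B3LYP-D3(BJ)/def2-SVP in the gas phase. The low-mode treatment then stands at a barrier of 26.0 kcal/mol above the separated molecules, in free energy (low modes after Grimme, 1 M) at ωB97M-V/def2-TZVP//B3LYP-D3(BJ)/def2-SVP in the gas phase.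

From where do you count? Start at the complex and you find a barrier of 19.1 kcal/mol above the complex of the two partners, in electronic energy at ωB97M-V/def2-TZVP//B3LYP-D3(BJ)/def2-SVP in the gas phase. The same zero gives a barrier of 22.1 kcal/mol above the complex of the two partners, in free energy (harmonic, 1 atm) at ωB97M-V/def2-TZVP//B3LYP-D3(BJ)/def2-SVP in the gas phase. How far apart do the two zeros lie? Counted from the complex of the two partners the barrier in electronic energy at B3LYP-D3(BJ)/def2-SVP in the gas phase is 8.6 kcal/mol higher than counted from the separated molecules. One caution: in a basis of this size each partner borrows the other's basis functions once the two are close, which lowers the complex and the transition state by a few kcal/mol against the separated molecules (basis-set superposition).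

Where does the step lead? The step has a reaction energy that comes to -29.0 kcal/mol between the minima at the two ends of the path, in electronic energy at B3LYP-D3(BJ)/def2-SVP in the gas phase. It also has a reaction energy that comes to -37.8 kcal/mol between the minima at the two ends of the path, in electronic energy at ωB97M-V/def2-TZVP//B3LYP-D3(BJ)/def2-SVP in the gas phase. It further shows a reaction energy that comes to -51.6 kcal/mol between the separate, relaxed molecules of the two sides, in electronic energy at ωB97M-V/def2-TZVP//B3LYP-D3(BJ)/def2-SVP in the gas phase. The blind forecast of -38.0 kcal/mol for the reaction energy in electronic energy between the separate, relaxed molecules of the two sides at ωB97M-V/def2-TZVP//B3LYP-D3(BJ)/def2-SVP in the gas phase lies 13.6 kcal/mol over the calculated value.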